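`C[C:4](=[CH2:8])[C:3](F)=[CH2:9].C1CC1[CH:2]=[O:5]`

Six atoms carry the whole change: C9, C3, C4 and C8 of `C[C:4](=[CH2:8])[C:3](F)=[CH2:9]`, plus C2 and O5 of `C1CC1[CH:2]=[O:5]`. C3 holds the fluorine, C4 the methyl group, C2 the cyclopropyl group. Reading the drawn structures: C9-C2 forms and C8-O5 forms, two new bonds. C9-C3 drops to a single bond, C4-C8 drops to a single bond, C2-O5 drops to a single bond, and C3-C4 rises to a double bond. The product is `C[C:4]1=[C:3](F)[CH2:9][C@H:2](C2CC2)[O:5][CH2:8]1`, with the oxygen in the new ring. At the saddle point the reacting atoms form a ring of six atoms, and its shape is endo.

Note to self on how the energies were obtained. Saddle point and minima were optimised at B3LYP-D3(BJ)/def2-SVP in the gas phase; the other levels are single points on those geometries. Convention for everything below: the level is B3LYP-D3(BJ)/def2-SVP in the gas phase and the energies are given in electronic energy, unless something else is named; a barrier is counted from the separated molecules.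

Open questions: what does each of the other levels do to the barrier? How high is the barrier at each? What reaction energy comes with it?

Shifts, taken by level name. Set against B3LYP-D3(BJ)/def2-SVP, B3LYP/6-31G(d)//B3LYP-D3(BJ)/def2-SVP raises the barrier, counted from the separated molecules, by 7.0 kcal/mol, both in electronic energy in the gas phase. Next the two levels that share a name up to the basis set. Set against B3LYP-D3(BJ)/def2-SVP, M06-2X/6-31G(d)//B3LYP-D3(BJ)/def2-SVP raises the barrier, counted from the separated molecules, by 2.7 kcal/mol, both in electronic energy in the gas phase. Set against B3LYP-D3(BJ)/def2-SVP, M06-2X/6-311+G(d,p)//B3LYP-D3(BJ)/def2-SVP raises the barrier, counted from the separated molecules, by 4.7 kcal/mol, both in electronic energy in the gas phase. Then the remaining pair. Set against B3LYP-D3(BJ)/def2-SVP, ωB97X-D/def2-TZVP//B3LYP-D3(BJ)/def2-SVP raises the barrier, counted from the separated molecules, by 5.7 kcal/mol, both in electronic energy in the gas phase. Set against B3LYP-D3(BJ)/def2-SVP, ωB97M-V/def2-TZVP//B3LYP-D3(BJ)/def2-SVP raises the barrier, counted from the separated molecules, by 5.0 kcal/mol, both in electronic energy in the gas phase.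

Now the barriers themselves, same order. The geometry's own level yields a barrier in electronic energy above the separated molecules at B3LYP-D3(BJ)/def2-SVP in the gas phase that comes to 22.9 kcal/mol. The calculation then gives a barrier in electronic energy above the separated molecules at B3LYP/6-31G(d)//B3LYP-D3(BJ)/def2-SVP in the gas phase that comes to 29.9 kcal/mol. After it stands a barrier in electronic energy above the separated molecules at M06-2X/6-31G(d)//B3LYP-D3(BJ)/def2-SVP in the gas phase that comes to 25.5 kcal/mol. Its partner has a barrier in electronic energy above the separated molecules at M06-2X/6-311+G(d,p)//B3LYP-D3(BJ)/def2-SVP in the gas phase that comes to 27.6 kcal/mol. For the remaining pair I note a barrier in electronic energy above the separated molecules at ωB97X-D/def2-TZVP//B3LYP-D3(BJ)/def2-SVP in the gas phase that comes to 28.6 kcal/mol. Beside it comes a barrier in electronic energy above the separated molecules at ωB97M-V/def2-TZVP//B3LYP-D3(BJ)/def2-SVP in the gas phase that comes to 27.9 kcal/mol.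

Reaction energies, same order again. Computed for the geometry's own level is a reaction energy of -24.1 kcal/mol in electronic energy between the separate, relaxed molecules of the two sides at B3LYP-D3(BJ)/def2-SVP in the gas phase. Then there is a reaction energy of -18.2 kcal/mol in electronic energy between the separate, relaxed molecules of the two sides at B3LYP/6-31G(d)//B3LYP-D3(BJ)/def2-SVP in the gas phase. The next entry is a reaction energy of -29.4 kcal/mol in electronic energy between the separate, relaxed molecules of the two sides at M06-2X/6-31G(d)//B3LYP-D3(BJ)/def2-SVP in the gas phase. With it goes a reaction energy of -25.3 kcal/mol in electronic energy between the separate, relaxed molecules of the two sides at M06-2X/6-311+G(d,p)//B3LYP-D3(BJ)/def2-SVP in the gas phase. The single points of the remaining pair come to a reaction energy of -24.3 kcal/mol in electronic energy between the separate, relaxed molecules of the two sides at ωB97X-D/def2-TZVP//B3LYP-D3(BJ)/def2-SVP in the gas phase. The list closes with a reaction energy of -25.0 kcal/mol in electronic energy between the separate, relaxed molecules of the two sides at ωB97M-V/def2-TZVP//B3LYP-D3(BJ)/def2-SVP in the gas phase.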